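Question: how far along its path does the saddle point of this step lie, and where does that place the step among the others of its class?

The ring of atoms in which the bonds change has six members at the saddle point of `CC(=O)[C:8](=[CH2:3])[CH2:9][S:7][C:1]#[N:5]>>CC(=O)[C:8]([CH2:3][N:5]=[C:1]=[S:7])=[CH2:9]`: C3, N5, C1, S7, C9 and C8, in that sequence around the ring.

As drawn, from left to right, this step is a [3,3]-sigmatropic rearrangement of an allylic cyanate or thiocyanate to an isocyanate or isothiocyanate.

The reactant, `[CH2:3]=[C:8]([CH2:9][S:7][C:1]#[N:5])C(C)=O`, is a ketone with a methyl group on one side of its carbonyl carbon and C8 on the other. C8 is doubly bonded to C3, a terminal methylene, and singly bonded to C9, a methylene group that carries the thiocyanate group. In that group S7 links C9 to C1, and C1 is triply bonded to N5. The product, `[CH2:9]=[C:8]([CH2:3][N:5]=[C:1]=[S:7])C(C)=O`, keeps the ketone and its methyl group on C8. In the product C8 is doubly bonded to C9, now the terminal methylene, and singly bonded to C3, now a methylene group that carries the isothiocyanate group. In that group N5 is doubly bonded to C1, and C1 is doubly bonded to S7.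

One bond forms and one breaks. The new bond N5-C3 joins the nitrogen end of the thiocyanate group to the terminal methylene carbon, and S7-C9 breaks, which frees the sulfur end from the carbon that held it. The four other bonds of the ring change order in the same step. C1-S7 rises to a double bond, and N5-C1 goes from a triple bond to a double bond. C9-C8 rises to a double bond, and C8-C3 drops to a single bond. The group of three atoms S7, C1 and N5 is attached through S7 at C9 in the reactant and through N5 at C3 in the product.

The acetyl group stands on C8, the middle atom of the chain C3, C8, C9, and lies outside the ring of the reacting atoms. Beyond their bonds within the ring, C3 and C9 each carry two hydrogen atoms and nothing else. C1, N5 and S7 carry no further substituent.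

At B3LYP-D3(BJ)/def2-SVP in the gas phase: electronic energies, counted from the minimum at the reactant end of the path; a bond's progress is the share made of its change in Wiberg bond order between the path's two ends.

The barrier comes to 19.3 kcal/mol, the reaction energy to -8.5 kcal/mol.

At the saddle point N5-C3 measures 2.08 Å (bond order 0.35) and S7-C9 measures 2.54 Å (bond order 0.36).

On the mean the two forming and breaking bonds have come 48% of their way at the saddle point; the 162 steps of its class computed alike show a median of 38%, eight of ten between 34% and 41%: this step lies over the upper end of that span.

Halved at the median of their reaction energies, -29.8 kcal/mol, these steps show a median of 36% at the saddle points of the more downhill half and of 40% in the other half: in this class the bonds have come less far at the saddle points of the more downhill steps; this step is of the less downhill half.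

Three classes, computed alike and ordered by their median reaction energies, each with that median and, behind it, the median of how far the bonds have come at its saddle points: 205 steps of the kind a 1,3-dipolar cycloaddition of a nitrile sulfide to an alkyne: -75.4 kcal/mol, 18%; this step's own class, 162 steps: -29.8 kcal/mol, 38%; 71 steps of the kind a 1,3-dipolar cycloaddition of nitrous oxide to an alkene: +0.9 kcal/mol, 42%.

Within 4 points of the median of this step's class: there lie eight of ten or more of its steps, and so much a next step of the class has to allow for; less far the more downhill that next step is. With the geometries unchanged, a better level, ωB97M-V/def2-TZVP, gives this step a barrier of 27.5 kcal/mol and a reaction energy of -0.1 kcal/mol. At ωB97M-V/def2-TZVP the median reaction energy for this step's class would be about -24 kcal/mol in place of -29.8 kcal/mol. At ωB97M-V/def2-TZVP the median reaction energy for the 1,3-dipolar cycloaddition of a nitrile sulfide to an alkyne would be about -83 kcal/mol in place of -75.4 kcal/mol. At ωB97M-V/def2-TZVP the median reaction energy for the 1,3-dipolar cycloaddition of nitrous oxide to an alkene would be about -5 kcal/mol in place of +0.9 kcal/mol, so over half of the steps counted for it are downhill, not uphill.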